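How high is the barrier when one molecule closes from both of its ends onto the carbon-sulfur double bond of another?

The step as drawn is `C1CC1[N+:6](=[CH2:1])[O-:3].C[C:2](C)=[S:5]>>C[C:2]1(C)[O:3][N:6](C2CC2)[CH2:1][S:5]1`.

The step drawn here, read from left to right, is a 1,3-dipolar cycloaddition of a nitrone to a thiocarbonyl group.

Partner A is `[CH2:1]=[N+:6]([O-:3])C1CC1`, which bears C1, O3 and N6, and partner B is `C[C:2](C)=[S:5]`, which bears C2 and S5.

Which atoms have to meet? The methylene carbon C1 must bond to S5, and O3 must bond to C2. Two bonds form, C1-S5 and O3-C2. C1-N6 drops to a single bond, and S5-C2 drops to a single bond. In partner A, N6 carries a formal positive charge and O3 a formal negative charge, whereas the product `C[C:2]1(C)[O:3][N:6](C2CC2)[CH2:1][S:5]1` carries no formal charge. Its ring runs through C2, O3, N6, C1 and S5.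

Which groups stand at the reacting atoms? Two methyl groups sit on C2 and a cyclopropyl group sits on N6, while C1 carries two hydrogens.

How close have the reacting ends come at the saddle point? The optimised structure has lengths of 2.57 Å for C1-S5 and 2.01 Å for O3-C2 at the transition state. The product end of the path has C1-S5 measuring 1.87 Å at the product end of the path and O3-C2 measuring 1.45 Å.

How far has each bond come in electronic terms? Here the charges are IAO charges and the bond orders are of Wiberg's kind, in the IAO basis, at B3LYP-D3(BJ)/def2-SVP. The new links show a C1-S5 bond order of 0.30 at the transition state and an O3-C2 bond order of 0.38. Within the two partners, the saddle point has a C1-N6 bond order of 1.47, an S5-C2 bond order of 1.44 and an N6-O3 bond order of 1.18.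

Where on the path does this structure lie? C1-S5 has covered 30% of the way to its product bond order, and O3-C2 has covered 39% of the way to its product bond order. On average the two forming bonds stand at 35% of their change in bond order, and the transition state is early.

Which partner gives electrons as the ends meet? Partner A has given up 0.11 e of charge at the transition state, and partner B has taken up 0.11 e of charge at the transition state.

What does it cost to bend each partner into shape? The level is ωB97M-V/def2-TZVP//B3LYP-D3(BJ)/def2-SVP in the gas phase and the energies are given in electronic energy, unless something else is named; a barrier is counted from the complex of the two partners. Bending partner A takes 11.7 kcal/mol of electronic energy to distort partner A into its transition-state shape at B3LYP-D3(BJ)/def2-SVP in the gas phase. Partner B requires 8.2 kcal/mol of electronic energy to distort partner B into its transition-state shape at B3LYP-D3(BJ)/def2-SVP in the gas phase.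

What do the bent partners gain from each other? The calculation finds an electronic interaction energy of -24.6 kcal/mol between the two distorted partners at the transition state at B3LYP-D3(BJ)/def2-SVP in the gas phase.

How high is the climb, then? The computed path has a barrier in electronic energy above the complex of the two partners at ωB97M-V/def2-TZVP//B3LYP-D3(BJ)/def2-SVP in the gas phase that comes to 5.0 kcal/mol.

Where does the step end? Once the ring has closed, the calculation arrives at a reaction energy in electronic energy between the minima at the two ends of the path at ωB97M-V/def2-TZVP//B3LYP-D3(BJ)/def2-SVP in the gas phase that comes to -22.5 kcal/mol.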